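I start with the drawing: `N#C[C@H]1[C@H](C(F)(F)F)[C@@H:7]2[CH:9]=[CH:4][C@H:3]1[N:2]=[N:6]2>>N#C[C@H]1[C@H](C(F)(F)F)[CH:7]=[CH:9][CH:4]=[CH:3]1.[N:2]#[N:6]`. The cyano group sits on the ring carbon bonded to C3. The trifluoromethyl group sits on the ring carbon bonded to C7. That fixes the two sides of the molecule. C3 and C7 are the bridgeheads. N2 and N6 span them as a double-bonded pair. C9 and C4 carry the ring double bond on the other side. The carbon ring has six members. I commit to the bonds now: C3-N2 breaks and N6-C7 breaks. On the right, C3-C4 and C7-C9 are drawn double, C9-C4 is drawn single, and N2-N6 is drawn triple. The ring there holds two double bonds, and dinitrogen stands apart.

The step drawn here, read from left to right, is a retro-Diels-Alder loss of dinitrogen from the bridged adduct of an azine and an alkene or allene.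

The forecaster reasoned that this loss of dinitrogen would run strongly downhill, so the transition state should come early. The forecaster pictured a ring with its diene character hardly begun at that point. It reasoned that the two carbon-nitrogen bonds had very similar surroundings, so the path should run in one stage. The forecaster argued that the cyano group would support the developing electron density at C3 better than the trifluoromethyl group would at C7, so C3-N2 should stretch ahead of N6-C7. The forecaster judged that both groups would lower the energy of the emerging diene, and that the stability of the leaving dinitrogen would keep the barrier in check.

I follow the path now. What follows is electronic energy at B3LYP-D3(BJ)/def2-SVP in the gas phase, with each barrier counted from the minimum at the reactant end of the path, wherever nothing else is named. The bond orders are of Wiberg's kind, in the IAO basis and the charges are IAO charges.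

Where does the transition state lie? The transition state lies at 24% of the stretch of the path in which the bonds change. For its position, the blind forecast that the transition state would be early holds: judged by how far the bond changes have come at the transition state, 35% on average (under 40% early, over 60% late), the transition state is early; the per cent of the stretch says where it lies on the way, which is another measure.

How high is the barrier? The calculation gives a 9.2 kcal/mol barrier at ωB97M-V/def2-TZVP//B3LYP-D3(BJ)/def2-SVP in the gas phase, in electronic energy, above the minimum at the reactant end of the path. Next comes a 6.1 kcal/mol barrier at B3LYP-D3(BJ)/def2-SVP in the gas phase, in electronic energy, above the minimum at the reactant end of the path. The blind forecast of 24.0 kcal/mol for the barrier in electronic energy above the minimum at the reactant end of the path at B3LYP-D3(BJ)/def2-SVP in the gas phase came out 17.9 kcal/mol too high.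

Now I look at C3-N2 and N6-C7 in the optimised path. At 26% of the stretch of the path in which the bonds change, the electronic energy at B3LYP-D3(BJ)/def2-SVP in the gas phase is 6.0 kcal/mol above the minimum at the reactant end of the path, with C3-N2 at 1.82 Å (bond order 0.59), N6-C7 at 1.84 Å (0.57).

Do C3-N2 and N6-C7 change one after the other? The blind forecast that C3-N2 would change before N6-C7 along the path does not hold: along the path N6-C7 and C3-N2 change together.

As to the shape of the path, the forecast that the path would run in one stage holds: along the path the bonds change in one stage.

I go on and check C3-N2 and N6-C7 once more. At 73% of the stretch of the path in which the bonds change, the electronic energy at B3LYP-D3(BJ)/def2-SVP in the gas phase is 16.0 kcal/mol below the minimum at the reactant end of the path, with C3-N2 at 2.31 Å (bond order 0.11), N6-C7 at 2.30 Å (0.11).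

The path goes on beyond the point at 73% of that stretch: the energy there is still 22.6 kcal/mol above the minimum at the product end of the path. The step carries a reaction energy of -38.6 kcal/mol at B3LYP-D3(BJ)/def2-SVP in the gas phase, in electronic energy, between the minima at the two ends of the path.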